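`c1ccc([N+:5](=[CH2:1])[O-:9])cc1.CC/[CH:6]=[CH:8]/C=O>>CC[C@@H:6]1[CH2:1][N:5](c2ccccc2)[O:9][C@H:8]1C=O`

`C1CC1[N+:5](=[CH2:1])[O-:9].CC/[CH:6]=[CH:8]/C=O>>CC[C@H:6]1[CH2:1][N:5](C2CC2)[O:9][C@@H:8]1C=O`

As drawn, from left to right, either reaction is a 1,3-dipolar cycloaddition of a nitrone to an alkene.

The single change between the two structures is the group on N5: a phenyl ring in the phenyl member, a cyclopropyl ring in the cyclopropyl member. Everything else in the two drawings is the same, except that the products are drawn with opposite configurations at C6 and C8; that choice is arbitrary, as each reaction gives both enantiomers. Each nitrone is a chain of three atoms: the methylene carbon C1 is double-bonded to the nitrogen N5, which carries a formal positive charge, and N5 is single-bonded to O9, which carries a formal negative charge. The partner in both reactions is an open-chain aldehyde of five carbons. Its double bond joins C6, which bears an ethyl group, to C8, which bears the formyl group.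

Two bonds form: C1-C6 and O9-C8. No bond breaks as drawn. C1-N5 drops to a single bond, and C6-C8 drops to a single bond. The group that is changed stands on N5, the middle atom of the chain. N5 takes part in neither new bond, and it is next to C1 and O9, the two nitrone atoms that do.

The products are neutral rings of five atoms, running C1, N5, O9, C8, C6, with N5 and O9 bonded to each other. N5 keeps its phenyl or cyclopropyl group, C6 its ethyl group and C8 its formyl group, and C6 and C8 are now stereocentres.

The barriers are told in electronic energy, in the gas phase; two barriers that lie 1.0 kcal/mol or less apart count as too close to call; both members' barriers are counted from the separated molecules; both levels are asked on one set of geometries, optimised at B3LYP-D3(BJ)/def2-SVP. The members are compared by their endo transition states, and the exo ones are left out.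

At M06-2X/def2-TZVP the barrier is 9.3 kcal/mol for the phenyl member and 14.0 kcal/mol for the cyclopropyl member; between the two lies a gap of 4.7 kcal/mol, the phenyl member being the lower.

At ωB97M-V/def2-TZVP one finds a barrier of 8.3 kcal/mol for the phenyl member and of 12.8 kcal/mol for the cyclopropyl member: the two lie 4.5 kcal/mol apart, and the phenyl member has the lower barrier.

With the change of level the phenyl member's barrier moves by -1.0 kcal/mol and the cyclopropyl member's by -1.2 kcal/mol; the gap between the two, counted as the cyclopropyl member's barrier less the phenyl member's, changes from +4.7 kcal/mol to +4.5 kcal/mol, by 0.2 kcal/mol.

Among 268 counted pairs that 330 reactions of the class form, 0.7 kcal/mol is the median size of a barrier's move and 0.2 kcal/mol that of a gap's; eight of ten gaps move by 0.5 kcal/mol or less; where the gap is called at M06-2X/def2-TZVP, in 170 pairs, the order holds at ωB97M-V/def2-TZVP in 159, turns in none and is too close to call in 11; this pair is among those counted.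

Turning to a further pair of the class, carry the gap over from M06-2X/def2-TZVP to ωB97M-V/def2-TZVP unchanged and allow 0.5 kcal/mol, which covers eight cases of ten; a single barrier is another matter: its median move, 0.7 kcal/mol, is at least twice the gap's, 0.2 kcal/mol; none of these numbers says how accurate either level is.

Here the gap moves by 0.2 kcal/mol and so lies within the 0.5 kcal/mol that eight of ten keep; the phenyl member has the lower barrier at M06-2X/def2-TZVP and at ωB97M-V/def2-TZVP alike: the order holds.

How often such an estimate holds was counted on some computed cases of the class; for further cases it may hold less often.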